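The single change: an ethoxycarbonyl group in one aldehyde, a methoxymethyl group in the other. I write out the ethoxycarbonyl reaction: `CS/[CH:7]=[CH:3]/[CH:8]=[CH2:1].CCOC(=O)C[CH:6]=[O:5]>>CCOC(=O)C[C@H:6]1[CH2:1][CH:8]=[CH:3][C@@H:7](SC)[O:5]1`. Its aldehyde is `CCOC(=O)CC=O`. The other member takes `COCCC=O`. Both use the diene `C=C/C=C/SC`.

Now I fix the atoms. C1 is the methylene end of the diene. C7 is the end bearing the methylthio group. C6 is the aldehyde carbon, and O5 is its oxygen. Two bonds form: C1-C6 and C7-O5. They close a ring of six atoms.

Where is the change? The varied group stands on neither C6 nor O5. In both aldehydes, C6 carries a methylene, and the varied group stands on that methylene. It is one atom removed from a reacting atom. I am clear on that.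

Three questions stay open. What happens to the barrier? What happens to each new bond at the transition state? Where does the step end?

I take the barrier now. Unless something else is named, barriers are counted from the separated molecules and given in electronic energy, in the gas phase, at ωB97M-V/def2-TZVP//B3LYP-D3(BJ)/def2-SVP. Going from the methoxymethyl member to the ethoxycarbonyl member lowers the barrier in electronic energy above the separated molecules at ωB97M-V/def2-TZVP//B3LYP-D3(BJ)/def2-SVP in the gas phase by 4.8 kcal/mol, from 22.4 kcal/mol to 17.6 kcal/mol.

On to the transition states. Each has a ring of six reacting atoms, and each is endo. The varied group lies beyond the methylene on C6. My next bond is therefore C1-C6, with C7-O5 right beside it. How long are they? The methoxymethyl member shows C1-C6 at 1.92 Å and C7-O5 at 2.23 Å at the transition state of the methoxymethyl member. The ethoxycarbonyl member shows C1-C6 at 1.90 Å and C7-O5 at 2.26 Å at the transition state of the ethoxycarbonyl member.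

Lengths alone are not enough for me. I want progress too. By bond order is meant the Wiberg bond order in the IAO basis, at B3LYP-D3(BJ)/def2-SVP. How far has each bond come across the pair? The two members are about the same in the C1-C6 distance, the share of its change in bond order that C1-C6 has made and the share of its change in bond order that C7-O5 has made, all at the transition state.

Now I look inside each member. Which new bond has come further? At the transition state of the methoxymethyl member, C1-C6 is further along than C7-O5. The other member gets the same question: at the transition state of the ethoxycarbonyl member, C7-O5 is less advanced than C1-C6. Where do these saddle points stand on the path? The transition state is early in both members.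

Next, the end of the step. I read the drawn product. C8-C3 rises to a double bond. C1-C8, C3-C7 and C6-O5 each drop to a single bond. The methylthio group stays on C7, now beside O5. I compare the two products with their starting molecules. The reaction energy in electronic energy between the separate, relaxed molecules of the two sides at ωB97M-V/def2-TZVP//B3LYP-D3(BJ)/def2-SVP in the gas phase for the ethoxycarbonyl member, -29.0 kcal/mol, is lower than that for the methoxymethyl member, -25.8 kcal/mol.

One comparison remains, and I set it beside the barriers I began with. The barrier in electronic energy above the separated molecules at B3LYP-D3(BJ)/def2-SVP in the gas phase for the ethoxycarbonyl member, 11.7 kcal/mol, is lower than that for the methoxymethyl member, 17.3 kcal/mol.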